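`CO[C:4](C)=[C:3]=O.FC(F)(F)[CH:7]=[O:1]`

Two new bonds have to be made here: C4-C7 forms between a carbon of each partner, and C3-O1 forms between the central carbon of the ketene and the oxygen of the aldehyde. Two drawn double bonds change in the same step: C4-C3 drops to a single bond, and C7-O1 drops to a single bond. As a labelled equation, the step is `CO[C:4](C)=[C:3]=O.FC(F)(F)[CH:7]=[O:1]>>CO[C@@:4]1(C)[C:3](=O)[O:1][C@@H:7]1C(F)(F)F`. One reactant is the ketene `CO[C:4](C)=[C:3]=O`. Its chain of double bonds runs from the ketene oxygen through C3 to C4, so C3 is the central carbon, doubly bonded to both neighbours, and C4 is the end carbon. C4 carries a methoxy group and a methyl group and has no hydrogen. The other reactant is trifluoroacetaldehyde, `FC(F)(F)[CH:7]=[O:1]`. Its carbonyl carbon C7 carries one hydrogen and a trifluoromethyl group, and O1 is its carbonyl oxygen. The product is the beta-lactone `CO[C@@:4]1(C)[C:3](=O)[O:1][C@@H:7]1C(F)(F)F`, a molecule with a four-membered ring. Going round that ring, C4 is bonded to C3, C3 to O1, O1 to C7, and C7 back to C4. C3 is now the carbonyl carbon of the lactone: the ketene oxygen stays doubly bonded to it, outside the ring, and O1 is the ring oxygen. The methoxy and methyl groups stay on C4, the ring carbon next to the carbonyl carbon. The hydrogen and the trifluoromethyl group stay on C7, the ring carbon next to the ring oxygen. C4 and C7 are neighbours in the ring, and each is drawn as a stereocentre. The methoxy, methyl and trifluoromethyl groups hold none of the bonds that change.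
32 reactions that we have computed ourselves make up a card of this reaction's class: each, as drawn, a [2+2] cycloaddition of a ketene with a carbonyl compound to a beta-lactone, each with a path that joins its two ends; all of them pair a disubstituted ketene with an aliphatic aldehyde, and vary in the second group, beside methyl, on the ketene's end carbon and in the group on the aldehyde's carbonyl carbon. Energies are electronic energies at ωB97M-V/def2-TZVP//B3LYP-D3(BJ)/def2-SVP in the gas phase; a barrier counts from the separated molecules. The card's barriers have a median of 22.8 kcal/mol; eight of ten lie between 16.3 kcal/mol and 26.7 kcal/mol. With each member left out in turn, the median of the others misses its barrier by 3.5 kcal/mol on the mean and comes within two kcal/mol for 25% of them. Made without this reaction, the estimate is 22.9 kcal/mol. Calculated, the barrier is 13.0 kcal/mol. Among the card's barriers this one lies under the lower end of the span that holds eight of ten. The estimate missed by 9.9 kcal/mol, too high; that is larger than the card's mean error of 3.5 kcal/mol. At the saddle point, C4-C7: between 2.13 Å and 2.56 Å in eight of ten of the card's reactions, 2.35 Å by the card's estimate, 2.20 Å in the calculation; C3-O1: between 1.66 Å and 2.14 Å in eight of ten of the card's reactions, 1.84 Å by the card's estimate, 2.15 Å in the calculation. The saddle point is early, judged by how far the bond changes have come.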